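Question: for the rearrangement `C=[CH:1][C:6](=[O:3])/[C:9](O)=[C:7](\C)N>>C=[CH:1][C:7](C)(N)[C:9](O)=[C:6]=[O:3]`, describe the step from its structures and state the barrier that each level of theory gives.

Answer. In the reactant `C=[CH:1][C:6](=[O:3])/[C:9](O)=[C:7](\C)N`, the carbonyl carbon C6 carries the oxygen O3, the vinyl carbon C1 and the alkene carbon C9. C9 bears a hydroxyl group and is drawn with a double bond to C7. C7 bears a methyl group and an amino group. In the product `C=[CH:1][C:7](C)(N)[C:9](O)=[C:6]=[O:3]`, the vinyl group sits on C7, which now has four single bonds: to C1, to the methyl carbon, to the nitrogen and to C9. C6 is left with two neighbours, C9 and O3, each drawn with a double bond.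

The step is thus a shift of the vinyl group from C6 to C7. C7-C1 forms and C6-C1 breaks. C9-C7 drops to a single bond, and C9-C6 rises to a double bond. At the saddle point four of the five labelled atoms form a ring, and the C6-O3 bond, which changes only in its computed order, lies outside it.

The geometries of the saddle point and of the minima on both sides were optimised at B3LYP-D3(BJ)/def2-SVP in the gas phase; every other level is a single point on them. How high is the barrier, and how does the number differ at the other two levels? What is the energy of the product against the reactant?

The convention comes in ahead of any energy: unless something else is named, an energy here is an electronic energy at B3LYP-D3(BJ)/def2-SVP in the gas phase, and a barrier is counted from the minimum at the reactant end of the path. For the vinyl shift, on the geometries optimised at B3LYP-D3(BJ)/def2-SVP, the saddle point's and those of the minima on both sides, the barrier in electronic energy above the minimum at the reactant end of the path in the gas phase comes to 71.5 kcal/mol at B3LYP-D3(BJ)/def2-SVP, 73.9 kcal/mol at M06-2X/def2-TZVP and 72.9 kcal/mol at ωB97M-V/def2-TZVP.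

Now the energy between the two ends of the path. The geometry's own level yields a reaction energy in electronic energy between the minima at the two ends of the path at B3LYP-D3(BJ)/def2-SVP in the gas phase that comes to 32.6 kcal/mol. Next comes a reaction energy in electronic energy between the minima at the two ends of the path at M06-2X/def2-TZVP//B3LYP-D3(BJ)/def2-SVP in the gas phase that comes to 28.2 kcal/mol. The third level has a reaction energy in electronic energy between the minima at the two ends of the path at ωB97M-V/def2-TZVP//B3LYP-D3(BJ)/def2-SVP in the gas phase that comes to 27.3 kcal/mol.

Now the shifts of the barrier against the geometry's own level. Going from B3LYP-D3(BJ)/def2-SVP to M06-2X/def2-TZVP//B3LYP-D3(BJ)/def2-SVP, in electronic energy in the gas phase, raises the barrier, counted from the minimum at the reactant end of the path, by 2.4 kcal/mol. Going from B3LYP-D3(BJ)/def2-SVP to ωB97M-V/def2-TZVP//B3LYP-D3(BJ)/def2-SVP, in electronic energy in the gas phase, raises the barrier, counted from the minimum at the reactant end of the path, by 1.3 kcal/mol.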